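`C[CH:4](C)[C@@:2](C)(N)[CH:9]=O`

The carbon C2 of `C[CH:4](C)[C@@:2](C)(N)[CH:9]=O` bears a methyl group, an amino group, the formyl carbon C9 and the carbon C4; C4 in turn carries two methyl groups and the hydrogen H4. The step under discussion is `C[CH:4](C)[C@@:2](C)(N)[CH:9]=O>>C[C:4](C)=[C:2](C)N.O=[CH2:9]`. Read from the drawn structures, the formyl group departs from C2 and H4 ends up on C9: C9-H4 forms, C4-H4 breaks, C2-C9 breaks, and C2-C4 rises to a double bond. The products are `C[C:4](C)=[C:2](C)N`, which keeps the amino group on C2, and `[CH2:9]=O`, which holds C9 and H4. At the saddle point, the reacting atoms C2, C4, H4 and C9 form a ring of four atoms.

That saddle point and the minima on both sides of it were optimised at B3LYP-D3(BJ)/def2-SVP in the gas phase. Each other level enters as a single point on those geometries. A barrier in a paper is always a barrier at some level, and this case allows a precise set of questions. How high is the barrier at the level of the geometries? What do the other two levels give on the same structures? How far do the numbers differ from level to level?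

Barriers are counted from the minimum at the reactant end of the path; unless something else is named they are given in electronic energy, in the gas phase, at B3LYP-D3(BJ)/def2-SVP. For this step the calculation gives a barrier in electronic energy above the minimum at the reactant end of the path at B3LYP-D3(BJ)/def2-SVP in the gas phase that comes to 63.7 kcal/mol. The second level, a single point on the same structures, yields a barrier in electronic energy above the minimum at the reactant end of the path at B3LYP/def2-SVP//B3LYP-D3(BJ)/def2-SVP in the gas phase that comes to 63.7 kcal/mol. The third level, which differs in functional and in basis set, yields a barrier in electronic energy above the minimum at the reactant end of the path at M06-2X/def2-TZVP//B3LYP-D3(BJ)/def2-SVP in the gas phase that comes to 67.3 kcal/mol.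

Now the reaction energies. The step comes out with a reaction energy of 18.1 kcal/mol in electronic energy between the minima at the two ends of the path at B3LYP-D3(BJ)/def2-SVP in the gas phase. The second level yields a reaction energy of 17.5 kcal/mol in electronic energy between the minima at the two ends of the path at B3LYP/def2-SVP//B3LYP-D3(BJ)/def2-SVP in the gas phase. The third level supplies a reaction energy of 20.3 kcal/mol in electronic energy between the minima at the two ends of the path at M06-2X/def2-TZVP//B3LYP-D3(BJ)/def2-SVP in the gas phase.

There remains the size of the differences in the barrier, each counted against the level of the geometries. Going from B3LYP-D3(BJ)/def2-SVP to B3LYP/def2-SVP//B3LYP-D3(BJ)/def2-SVP, in electronic energy in the gas phase, moves the barrier, counted from the minimum at the reactant end of the path, by 0.1 kcal/mol, which counts as about the same. As for the third level, going from B3LYP-D3(BJ)/def2-SVP to M06-2X/def2-TZVP//B3LYP-D3(BJ)/def2-SVP, in electronic energy in the gas phase, raises the barrier, counted from the minimum at the reactant end of the path, by 3.6 kcal/mol.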